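At the reactant end of the path, before any bond has started to change, the atoms stand as drawn on the left of this reaction: `CC[C:2](=[O:3])/[C:1](Br)=[C:5](/C)[O:4][C:8](C)=O>>CC/[C:2]([O:3][C:8](C)=O)=[C:1](\Br)[C:5](C)=[O:4]`. As drawn, from left to right, this step is a 1,5-shift of an acyl group between the two oxygens of an enol ester of a 1,3-dicarbonyl compound.

What is bonded to what in the reactant? The molecule is an open chain. O3 is doubly bonded to C2, which makes C2 a ketone carbon. C2 is singly bonded to C1, and C1 is doubly bonded to C5. C5 is singly bonded to O4, and O4 is singly bonded to the acyl carbon C8. Five atoms therefore run in a line, O3, C2, C1, C5, O4, and the acyl group stands on the oxygen at one end of that line.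

What do the reacting atoms carry? C2 bears an ethyl group. C1 bears a bromine atom. C5 bears a methyl group. C8 bears a methyl group and a doubly bonded oxygen, and it keeps both on each side of the reaction. None of these four carbons bears a hydrogen atom.

Which bonds are made and which are lost? One bond forms and one breaks, and both are at C8. O3-C8 is the new bond. O4-C8 breaks. The acyl group thus passes from the oxygen at one end of the line to the oxygen at the other end.

What happens to the bonds between those two oxygens? The drawn pattern of single and double bonds along the line changes over. C2-C1 rises to a double bond. C5-O4 rises to a double bond. O3-C2 drops to a single bond. C1-C5 drops to a single bond. The bromine atom stays on C1 throughout.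

What is the product, then? It is again an open chain and again an enol ester. C5 is now the ketone carbon, with its methyl group and O4 doubly bonded to it. C2 now carries its ethyl group and the acylated oxygen O3, and it is doubly bonded to C1. The reactant is an ethyl ketone with its enol ester at the methyl end; the product is a methyl ketone with its enol ester at the ethyl end.

At B3LYP-D3(BJ)/def2-SVP in the gas phase: electronic energies, counted from the minimum at the reactant end of the path; a bond's progress is the share made of its change in Wiberg bond order between the path's two ends. The step has a barrier of 12.5 kcal/mol and a reaction energy of +1.1 kcal/mol. At the saddle point O3-C8 measures 1.74 Å (bond order 0.47) and O4-C8 measures 1.76 Å (bond order 0.45). The 73 steps of its class, computed alike, have a median of 50% for how far the two forming and breaking bonds have come at the saddle point, and eight of ten lie between 49% and 51%; here it is 51% on the mean: this step lies at the upper edge of that span. Cut in two at their median reaction energy, +0.3 kcal/mol, these steps part so: the half with the lower reaction energies has its saddle points at a median of 50%, the other half at 51%: in this class the two halves do not part clearly; this step is of the half with the higher reaction energies. The 87 classes computed alike, cut in three by their median reaction energies: in the most downhill third (-107.9 kcal/mol to -31.5 kcal/mol) the classes' saddle points lie at a median of 27%, in the middle third at 39%, in the third at the uphill end (-9.5 kcal/mol to +39.7 kcal/mol) at 51%; this step's class, at +0.3 kcal/mol, is of the last third; for related steps textbooks know this direction, the more downhill the earlier the saddle point, as the Hammond postulate.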